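The ring of atoms in which the bonds change can be traced in the drawn step: `C[B:4](C)[O:1][CH:6]=[CH2:3].COCC[CH:5]=[O:9]>>COCC[C@@H:5]([CH2:3][CH:6]=[O:1])[O:9][B:4](C)C`. Starting at boron, it runs through B4, O1, C6, C3, C5 and O9 and closes back on B4, six atoms in all. As drawn, from left to right, this step is an aldol addition of a boron enolate to an aldehyde over a ring of six in which boron passes from the enolate's oxygen to the aldehyde's. Partner A is `[CH2:3]=[CH:6][O:1][B:4](C)C`, which bears O1, C3, B4 and C6, and partner B is `COCC[CH:5]=[O:9]`, which bears C5 and O9.

Two bonds form and one breaks. C3-C5 forms between the methylene end of the enolate and the aldehyde carbon, B4-O9 forms between boron and the aldehyde oxygen, and O1-B4 breaks. The remaining bonds of the ring change as well: C6-O1 rises to a double bond, C3-C6 drops to a single bond, and O9-C5 drops to a single bond. Boron keeps its two methyl groups throughout. C6 carries one hydrogen, and C5 carries one hydrogen and a chain that ends in a methoxy group.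

This drawing leaves several questions open. Does boron change partners while the new carbon-carbon bond is still long, or do all three bonds move at one pace? Which partner gives up electrons? What does each partner pay to reach the shape of the saddle point, and how high is the barrier that remains?

At the transition state the reacting atoms form a ring of six atoms in a chair. The optimised structure has C3-C5 at 2.31 Å and B4-O9 at 1.59 Å and O1-B4 at 1.52 Å at the transition state. For comparison, the ends of the path have C3-C5 at 1.53 Å and B4-O9 at 1.36 Å at the product end of the path, and O1-B4 at 1.39 Å at the reactant end of the path.

The bond orders are of Wiberg's kind, in the IAO basis and the charges are IAO charges. How far has each bond come? B4-O9 has made 52% of its change in bond order at the transition state, and O1-B4 has made 31% of its change in bond order. C3-C5 has made 28% of its change in bond order. B4-O9 is further along than O1-B4 at the transition state, and O1-B4 and C3-C5 are about equally far along at the transition state. Where does this place the saddle point between reactant and product? The three forming and breaking bonds have made 37% of their change in bond order on average at the transition state, and the saddle point is early. The calculation also assigns the three bonds a synchronicity of 0.80 at the transition state.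

Now the direction of electron flow between the two molecules. Partner B has given up 0.13 e of charge at the transition state, and partner A has taken up 0.13 e of charge at the transition state. Boron itself carries a charge of 0.43 e on B4 at the reactant end of the path and a charge of 0.34 e on B4 at the transition state.

The next question concerns the cost of reaching this geometry. The level is B3LYP-D3(BJ)/def2-SVP in the gas phase, the energies are given in electronic energy and a barrier is counted from the separated molecules, unless something else is named. What does it take to bend each partner into shape? The electronic distortion energy of partner A at B3LYP-D3(BJ)/def2-SVP in the gas phase, 37.0 kcal/mol, is larger than that of partner B, 10.0 kcal/mol. Against this stands an electronic interaction energy of -46.7 kcal/mol between the two distorted partners at the transition state at B3LYP-D3(BJ)/def2-SVP in the gas phase. How high is the barrier, then? The 37.0 kcal/mol of electronic energy to distort partner A, the 10.0 kcal/mol of electronic energy to distort partner B and the electronic interaction energy of -46.7 kcal/mol between them add up to the barrier of 0.3 kcal/mol in electronic energy above the separated molecules at B3LYP-D3(BJ)/def2-SVP in the gas phase.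

A complex of the two partners also lies on the path, and the calculation assigns the saddle point a barrier that comes to 6.0 kcal/mol in electronic energy above the complex of the two partners at B3LYP-D3(BJ)/def2-SVP in the gas phase. Counted from the complex of the two partners the barrier in electronic energy at B3LYP-D3(BJ)/def2-SVP in the gas phase is 5.7 kcal/mol higher than counted from the separated molecules. The depth of the complex is no sharp number here: in a double-zeta basis close partners borrow each other's basis functions, and that lowers both the complex and the transition state by a few kcal/mol against the separated molecules.

Where does the step end? The path closes with a reaction energy that comes to -28.8 kcal/mol in electronic energy between the separate, relaxed molecules of the two sides at B3LYP-D3(BJ)/def2-SVP in the gas phase.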